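`COC(=O)[CH:5]=[N+:4]=[N-:7].O=[N+]([O-])[C:2]1=[CH:3]CCC1`

Let us begin with the ring in which the bonds change: five atoms, C5, N4, N7, C2 and C3. Here is the reaction as drawn on the board: `COC(=O)[CH:5]=[N+:4]=[N-:7].O=[N+]([O-])[C:2]1=[CH:3]CCC1>>COC(=O)[C@@H:5]1[N:4]=[N:7][C@@:2]2([N+](=O)[O-])CCC[C@@H:3]12`.

The step drawn here, read from left to right, is a 1,3-dipolar cycloaddition of a diazo compound to an alkene.

On the left we have `COC(=O)[CH:5]=[N+:4]=[N-:7]`, with an ester group on C5 and one hydrogen on the same carbon. C5, N4 and N7 stand in a chain, N4 with a formal positive charge and N7 with a formal negative charge. The other partner, `O=[N+]([O-])[C:2]1=[CH:3]CCC1`, is a ring of five carbons that carries a nitro group. That group stands on C2, and C2 is joined to C3 by the double bond of the ring. C3 bears one hydrogen, and C2 bears none.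

Now we read across the arrow. Two bonds form, C5-C3 and N7-C2. C3-C2 drops to a single bond, and so does C5-N4. On the right, N4 and N7 are neutral and sit in the new ring, joined by a double bond. That new ring shares C3-C2 with the carbocycle, so the drawn product has two fused rings, with the nitro group on C2 and the ester group on C5. At the transition state the carbonyl group on C5 is s-trans, its oxygen on the side of its bond to C5 away from the double bond C5-N4.

We need two conventions on the board before we walk along the path from the reactant end. What follows is electronic energy at B3LYP-D3(BJ)/def2-SVP in the gas phase, with each barrier counted from the complex of the two partners, wherever nothing else is named. By bond order is meant the Wiberg bond order in the IAO basis, by charge the IAO charge.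

Where does the transition state lie? 37% of the stretch of the path in which the bonds change lies before the transition state.

How far have the two forming bonds come at that transition state? Early or late is judged here by the bond orders: on average the two forming bonds have come 34% of their way at the transition state (early under 40%, late over 60%), which makes it early; the place on the way, in per cent of the stretch, is a second measure.

How high does the transition state stand? The calculation gives a barrier of 18.3 kcal/mol above the complex of the two partners, in electronic energy at B3LYP-D3(BJ)/def2-SVP in the gas phase. Beside it stands a barrier of 20.2 kcal/mol above the complex of the two partners, in electronic energy at ωB97M-V/def2-TZVP//B3LYP-D3(BJ)/def2-SVP in the gas phase.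

Now the bonds to watch are C5-C3 and N7-C2. Once 50% of the stretch of the path in which the bonds change lies behind, the electronic energy at B3LYP-D3(BJ)/def2-SVP in the gas phase has come to 14.9 kcal/mol above the complex of the two partners; C5-C3 measures 1.93 Å (bond order 0.64), N7-C2 measures 2.25 Å (0.38).

We keep the chalk on the atoms N7 and C2. Once 97% of that stretch lies behind, the energy has come to -12.8 kcal/mol; C5-C3 measures 1.57 Å (bond order 0.95), N7-C2 measures 1.65 Å (0.84).

The path goes on beyond the point at 97% of that stretch: the energy there is still 4.2 kcal/mol above the minimum at the product end of the path. In the calculation, the step as a whole has a reaction energy of -17.0 kcal/mol between the minima at the two ends of the path, in electronic energy at B3LYP-D3(BJ)/def2-SVP in the gas phase. On the same geometries the more reliable ωB97M-V/def2-TZVP gives this step a reaction energy of -25.7 kcal/mol.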